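`CCC(=O)[C:1]1=[CH:5][C@H:3](c2ccccc2)[N:7]=[N:2][CH2:8]1`

How far can one group on C1 move the barrier for losing dinitrogen from this ring?

Start from the drawings. Each member is a six-membered ring holding a nitrogen-nitrogen double bond, a carbon-carbon double bond and a phenyl group. The propanoyl case serves as my model: `CCC(=O)[C:1]1=[CH:5][C@H:3](c2ccccc2)[N:7]=[N:2][CH2:8]1>>CCC(=O)[C:1](/[CH:5]=[CH:3]\c1ccccc1)=[CH2:8].[N:7]#[N:2]`. Its labels carry over to all six. C3-N7 breaks and C8-N2 breaks, which opens the ring and releases `[N:7]#[N:2]`. N2-N7 rises to a triple bond. C3-C5 rises to a double bond, C1-C8 rises to a double bond, and C5-C1 drops to a single bond. What stays behind in this case is the open chain `[CH2:8]=[C:1](/[CH:5]=[CH:3]\c1ccccc1)C(=O)CC`. C3 carries the phenyl group in every member.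

What differs is the group on C1. C1 is joined to C5 and C8, so the group stands right beside C8, one of the two carbons that lose nitrogen, and two bonds from C3, the other one. C1 keeps both of its ring neighbours throughout.

Three groupings, going by the drawings alone. The propanoyl and formyl members, `CCC(=O)[C:1]1=[CH:5][C@H:3](c2ccccc2)[N:7]=[N:2][CH2:8]1` and `O=C[C:1]1=[CH:5][C@H:3](c2ccccc2)[N:7]=[N:2][CH2:8]1`, put a carbonyl carbon on C1. The bromo, chloro and fluoro members, `BrC1=C[C@@H](c2ccccc2)N=NC1`, `ClC1=C[C@H](c2ccccc2)N=NC1` and `FC1=C[C@@H](c2ccccc2)N=NC1`, put a halogen there. The methyl member, `CC1=C[C@H](c2ccccc2)N=NC1`, puts a carbon with three hydrogens there.

Open questions for these notes: how high is each barrier, and what else shifts from member to member at the atoms next to the group?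

Conventions for every energy here: the level is ωB97M-V/def2-TZVP//B3LYP-D3(BJ)/def2-SVP in the gas phase and the energies are given in electronic energy, unless something else is named; a barrier is counted from the reactant at its lowest located minimum.

Barriers next, in side-by-side pairs. Taking a carbonyl member beside a halogen member, the barrier in electronic energy above the reactant at its lowest located minimum at ωB97M-V/def2-TZVP//B3LYP-D3(BJ)/def2-SVP in the gas phase for the propanoyl member, 12.7 kcal/mol, and that for the bromo member, 13.6 kcal/mol, are about the same. Now the other carbonyl member beside another halogen member: the barrier in electronic energy above the reactant at its lowest located minimum at ωB97M-V/def2-TZVP//B3LYP-D3(BJ)/def2-SVP in the gas phase for the chloro member, 13.7 kcal/mol, is higher than that for the formyl member, 12.2 kcal/mol. That leaves the fluoro and methyl pair, where the barrier in electronic energy above the reactant at its lowest located minimum at ωB97M-V/def2-TZVP//B3LYP-D3(BJ)/def2-SVP in the gas phase for the fluoro member, 13.0 kcal/mol, is lower than that for the methyl member, 14.8 kcal/mol. Across all six, the calculation finds a range of 2.6 kcal/mol between the lowest and the highest value of the barrier in electronic energy above the reactant at its lowest located minimum at ωB97M-V/def2-TZVP//B3LYP-D3(BJ)/def2-SVP in the gas phase in the series.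

Which other quantity changes from member to member? C8 is the breaking carbon directly beside C1, and its charge is the one to ask about. A note on terms: bond orders are Wiberg bond orders in the IAO basis and charges are IAO charges, at B3LYP-D3(BJ)/def2-SVP.

In rising order of the charge on C8 at the transition state: the fluoro member, -0.24 e; the chloro member, -0.21 e, and the bromo member, -0.20 e, and the methyl member, -0.20 e, and the formyl member, -0.19 e, and the propanoyl member, -0.19 e, about the same.

Where does the saddle point sit along the path? In the computed structures, the transition state is early in all six members.

How far has C8-N2 come at that point? Going by my groupings, for the carbonyl pair C8-N2 stands at 25% of its change in bond order at the transition state of the propanoyl member, and C8-N2 stands at 22% of its change in bond order at the transition state of the formyl member. Among the halogens, C8-N2 stands at 31% of its change in bond order at the transition state of the bromo member, C8-N2 stands at 30% of its change in bond order at the transition state of the chloro member, and C8-N2 stands at 33% of its change in bond order at the transition state of the fluoro member. The methyl member remains: C8-N2 stands at 33% of its change in bond order at the transition state of the methyl member.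

Same question for the other breaking bond, C3-N7, in the same groups. For the carbonyl pair, C3-N7 stands at 47% of its change in bond order at the transition state of the propanoyl member, and C3-N7 stands at 46% of its change in bond order at the transition state of the formyl member. Among the halogens, C3-N7 stands at 45% of its change in bond order at the transition state of the bromo member, C3-N7 stands at 45% of its change in bond order at the transition state of the chloro member, and C3-N7 stands at 42% of its change in bond order at the transition state of the fluoro member. The methyl member again remains: C3-N7 stands at 46% of its change in bond order at the transition state of the methyl member.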